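In `c1cccc2c([C@@H]([C:9]([O-:8])=O)N)csc12.[CH2:4](c1ccc(cc1)F)[Br:3]>>c1cc2c([C@@H]([C:9]([O:8][CH2:4]c3ccc(cc3)F)=O)N)csc2cc1.[Br-:3]`, the substrate on the left carries a carboxylate group: O8 bears the formal negative charge and sits on C9, which also holds a carbonyl oxygen. C9 is joined to a carbon that bears an amino group and a fused ring system containing sulfur. The fluorobenzyl bromide offers C4, a methylene carbon bonded to Br3 and to a benzene ring with fluorine in the para position. The change drawn is a halide displacement at carbon by a carboxylate. One bond forms, O8-C4, and one breaks, C4-Br3. In the product, O8 links C9 to C4 within an ester group, and Br3 stands alone as bromide, now the bearer of the formal negative charge. Several questions remain open from the drawing. How far apart are O8 and C4 at the saddle point, and how far has C4-Br3 stretched? What bond orders go with those distances, and what is the state of C9-O8, the bond that joins the reacting oxygen to its carbon? Which partner gives up charge? What is the barrier?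

For the bond to bromine, the computation gives C4-Br3 at 1.98 Å in the path's first minimum and C4-Br3 at 2.47 Å in the transition structure. On the oxygen side, the optimised structures have O8-C4 at 2.07 Å in the transition structure and O8-C4 at 1.46 Å at the path's end. Next come the bond orders, and GFN2-xTB gave charges and Wiberg bond orders. The saddle point carries a bond order of 0.28 for O8-C4 at the saddle point and a bond order of 0.50 for C4-Br3. Within the carboxylate group, the same structure has a bond order of 1.41 for C9-O8. The charges settle which partner gives electrons: the substrate has given up charge at the transition state, and the fluorobenzyl bromide has taken up charge at the saddle point. The remaining question concerns the energy. OrbMol v2 (a neural network potential) provided the energies and coordinates. Throughout, barriers start from the complex of both partners, in gas-phase electronic energy, save where noted. For this step, the computation shows a 13.8 kcal/mol barrier. The path was followed from a single initial conformer. The potential imitates ωB97M-V/def2-TZVPD.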